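A: The step as drawn is `Cc1ccc(/[N:4]=[CH:6]/[C:9](C)=[N+:3]=[N-:2])cc1>>Cc1ccc(-[n:4]2[cH:6][c:9](C)[n:3][n:2]2)cc1`. On the left a para-tolyl group stands on N4, C6 carries one hydrogen, and C9 carries a methyl group and the diazo nitrogens N3 and N2.

B: And on the right?

A: The same groups stand on the same atoms. The para-tolyl group is still on N4, the hydrogen is still on C6, and the methyl group is still on C9, which is still bonded to N3.

B: Does any atom leave?

A: None does. N3 and N2 both appear in the product, and the two sides hold the same atoms, so this is one molecule rearranging.

B: Then what connects the two sides?

A: Read along the left structure. N4, C6, C9, N3 and N2 make an open chain of five atoms, with N4 at one end and N2 at the other. Joining those two ends closes a ring of five atoms, three nitrogens and two carbons.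

B: Which bond is new, then?

A: N4-N2 forms, and it is the one new connection. Every other link of the chain stays in place.

B: What do the formal charges look like as drawn?

A: The left structure has a formal plus on N3 and a formal minus on N2. The right structure carries no formal charge.

B: And the double bonds?

A: On the left, C6-C9 is a single bond with a double bond on either side of it. The right structure, written with localised bonds, has C6-C9 as a double bond and N4-C6 and C9-N3 as single bonds.

B: How high is the pass for this closure?

A: No structure was relaxed in a solvent: each number there rests on single points at the gas-phase geometries and is set against the gas phase; energies are electronic, at B3LYP-D3(BJ)/def2-SVP, the barrier counted from the minimum at the reactant end of the path; 0.5 kcal/mol or less counts as about the same. The calculation gives the closure a barrier of 6.6 kcal/mol in the gas phase.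

B: For acetonitrile, the conductor-like model raises the barrier by 0.7 kcal/mol; SMD raises it by 0.1 kcal/mol: the second counts as about the same as in the gas phase.

A: For toluene, the conductor-like model raises the barrier by 0.4 kcal/mol; SMD lowers it by 0.3 kcal/mol: both count as about the same as in the gas phase.

B: Acetonitrile and toluene leave the barrier about where the other does, 0.3 kcal/mol apart, both in the conductor-like model.

A: The charges are IAO charges.

B: The labelled atoms are, as drawn, the imine nitrogen N4, the imine carbon C6, the diazo carbon C9, and the diazo nitrogens N3 and N2; N4-N2 forms, C6-C9 goes up in bond order, and N4-C6 and N3-N2 go down in bond order.

A: Signs aside, the labelled atoms bear 0.23 e less charge at the transition state than at the reactant end of the path. In every 100 steps computed alike whose labelled atoms bear over 0.10 e less charge, signs aside, at the transition state, acetonitrile in the conductor-like model lowers the barrier in 31, raises it in 33 and leaves it about the same in 36: this step belongs to the 33 with the higher barrier; in SMD acetonitrile leaves this step's barrier about the same.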